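`CC(=O)[N-:6]/[N+:1](C)=[N:2]/C.C[C:9]#[C:4]CC#N>>CC(=O)[N:6]1[N:1](C)[N:2](C)[C:9](C)=[C:4]1CC#N`

`C/[N:2]=[N+:1](\C)[N-:6]C(=O)C(F)(F)F.C[C:9]#[C:4]CC#N>>C[N:2]1[N:1](C)[N:6](C(=O)C(F)(F)F)[C:4](CC#N)=[C:9]1C`

Read from left to right, both reactions drawn here are of one class: each is a 1,3-dipolar cycloaddition of an azimine to an alkyne.

Same in both: the alkyne, with a methyl group on C9 and a cyanomethyl group on C4, and the azimine chain of N2, N1 and N6. N2 bears a methyl group and is drawn double-bonded to N1. N1 bears a methyl group and a formal plus charge, and sits in the middle of the chain. N6 bears a formal minus charge and an acyl group. The reacting ends of the chain are N2 and N6.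

The bond changes are shared by the acetyl member and the trifluoroacetyl member. Two bonds form, N2-C9 and N6-C4. No bond breaks as drawn. N2-N1 drops to a single bond, and C9-C4 goes from a triple bond to a double bond.

The one changed group is the acyl group on N6: an acetyl group in the acetyl member, a trifluoroacetyl group in the trifluoroacetyl member. Three fluorines stand in place of the three hydrogens of the acetyl methyl. N6 gains a bond, so the changed group sits directly on a reacting atom. Its carbonyl carbon is attached to N6, and the fluorines sit on the carbon beyond that one.

Each product is a neutral ring of five atoms, N6, N1, N2, C9 and C4, with the double bond between C9 and C4. The acyl group stays on N6, and the cyanomethyl group stays on C4. N1, N2 and C9 each carry a methyl group.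

Each structure is the one optimised at B3LYP-D3(BJ)/def2-SVP, whatever the level of its energy; the kind of energy and the medium stay the same throughout: electronic energy, in the gas phase; no lower barrier is named where the two lie within 1.0 kcal/mol; the zero of both barriers is the separated molecules.

The barriers at B3LYP/def2-SVP are 13.7 kcal/mol for the acetyl member and 15.1 kcal/mol for the trifluoroacetyl member; the gap is 1.4 kcal/mol, and the lower barrier is the acetyl member's.

At B3LYP-D3(BJ)/def2-SVP one finds a barrier of 2.5 kcal/mol for the acetyl member and of 3.9 kcal/mol for the trifluoroacetyl member; the acetyl member's is the lower by 1.4 kcal/mol.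

The barriers move by -11.2 kcal/mol for the acetyl member and by -11.2 kcal/mol for the trifluoroacetyl member between B3LYP/def2-SVP and B3LYP-D3(BJ)/def2-SVP; the gap, the trifluoroacetyl member's barrier less the acetyl member's, stays at +1.4 kcal/mol: unchanged to the tenth.

Among 354 counted pairs that 297 reactions of the class form, by size, the median move is 8.6 kcal/mol for a barrier and 0.4 kcal/mol for a gap, and eight gaps of ten move by 0.8 kcal/mol or less; of the 214 pairs with a called gap at B3LYP/def2-SVP the order is the same at B3LYP-D3(BJ)/def2-SVP for 196, the other way round for 2 and too close to call for 16; this pair is among those counted.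

Should a further pair of this class come up, take the gap at B3LYP/def2-SVP as the estimate of the gap at B3LYP-D3(BJ)/def2-SVP, usually to within 0.8 kcal/mol; the barriers themselves move at least twice as far: 8.6 kcal/mol in the median against 0.4 kcal/mol; what is counted is what the change of level does to a pair's gap, not the error of either level.

The gap of this pair moves by 0.0 kcal/mol, which lies within the 0.8 kcal/mol that covers eight cases of ten; the acetyl member has the lower barrier at B3LYP/def2-SVP and at B3LYP-D3(BJ)/def2-SVP alike: the order holds.

How often such an estimate holds was counted on some computed cases of the class; for further cases it may hold less often.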